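`CO[C:1]1=[C:9](OC(C)C)[CH2:3][S:6](=O)(=O)[CH2:2]1>>CO[C:1]([C:9](OC(C)C)=[CH2:3])=[CH2:2].O=[S:6]=O`

`CO[C:1]1=[C:9](OC)[CH2:3][S:6](=O)(=O)[CH2:2]1>>CO[C:1]([C:9](OC)=[CH2:3])=[CH2:2].O=[S:6]=O`

As drawn, from left to right, either reaction is a cheletropic loss of sulfur dioxide from a 3-sulfolene to a diene.

What stays the same in the isopropoxy member and the methoxy member is the reacting frame. Each reactant is a five-membered ring of four carbon atoms and one sulfur atom. In both, S6 bears two oxygen atoms and is bonded to the methylene carbons C2 and C3; C2 is bonded to C1, C3 to C9, and a double bond joins C1 and C9. C1 carries a methoxy group in both. Two bonds break, C3-S6 and C2-S6, and no new bond forms between atoms that were apart. C3-C9 rises to a double bond, C1-C2 rises to a double bond, and C9-C1 drops to a single bond. The one group that is changed stands on C9: an isopropoxy group in the isopropoxy member, a methoxy group in the methoxy member. It is bonded through its oxygen directly to C9, an atom that keeps all its neighbours. C9 is itself bonded to C3, which loses its bond to S6. The products are sulfur dioxide, which holds S6 and its two oxygen atoms, and a diene with methylene ends at C2 and C3, the methoxy group on C1 and the changed group on C9.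

At 1.0 kcal/mol or less a gap counts as too close to call; no structure is optimised anew for either level: the geometries are those of B3LYP-D3(BJ)/def2-SVP; for either member a barrier is the height above the reactant at its lowest located minimum; every barrier below is an electronic energy in the gas phase.

At B3LYP/def2-SVP one finds a barrier of 18.4 kcal/mol for the isopropoxy member and of 19.1 kcal/mol for the methoxy member: the two lie 0.7 kcal/mol apart, too close to call.

The barriers at B3LYP-D3(BJ)/def2-SVP are 18.1 kcal/mol for the isopropoxy member and 19.6 kcal/mol for the methoxy member: the two lie 1.5 kcal/mol apart, and the isopropoxy member has the lower barrier.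

The isopropoxy member's barrier moves by -0.3 kcal/mol from B3LYP/def2-SVP to B3LYP-D3(BJ)/def2-SVP, the methoxy member's by +0.5 kcal/mol: the gap (the methoxy member's barrier less the isopropoxy member's) goes from +0.7 kcal/mol to +1.5 kcal/mol and so moves by 0.8 kcal/mol.

Over 397 counted pairs, made of 293 reactions of this class, a gap moves by 0.5 kcal/mol in the median where a barrier moves by 0.7 kcal/mol (sizes alone), and by 1.1 kcal/mol or less in eight pairs of ten; among the 246 pairs with a called gap at B3LYP/def2-SVP the order is the same at B3LYP-D3(BJ)/def2-SVP for 192, the other way round for none and too close to call for 54; this pair is among those counted.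

As for a further pair of this class, the gap at B3LYP-D3(BJ)/def2-SVP is usually found within 1.1 kcal/mol of the gap at B3LYP/def2-SVP; against a gap's 0.5 kcal/mol, a barrier's own median move is 0.7 kcal/mol: more, but not twice as much; these numbers are on the change of level alone, not on how true either level is.

This pair's own move of the gap, 0.8 kcal/mol, lies within the 1.1 kcal/mol of eight in ten; the order of the two is too close to call at B3LYP/def2-SVP and called at B3LYP-D3(BJ)/def2-SVP, with the isopropoxy member the lower.

How often such an estimate holds was counted on some computed cases of the class; for further cases it may hold less often.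

Outside that comparison, on the same geometries, the more reliable ωB97M-V/def2-TZVP gives barriers of 32.4 kcal/mol for the isopropoxy member and 32.2 kcal/mol for the methoxy member. By those values the two barriers are too close to rank.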